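The forecaster reasoned at first sight that neither reacting unit in this chain would be strongly activated. The step as drawn is `C/[CH:1]=[CH:3]/COC/[CH:5]=[CH:4]/[CH:7]=[CH:9]/Cl>>C[C@@H:1]1[C@H:3]2COC[C@H:5]2[CH:4]=[CH:7][C@H:9]1Cl`. The step drawn here, read from left to right, is an intramolecular Diels-Alder reaction. The diene is the four-carbon run C5, C4, C7, C9, with a chlorine on its end carbon C9. The dienophile is the alkene of C1 and C3, with a methyl group on C1. A tether of three atoms links C3 to C5: a methylene, an ether oxygen and a second methylene. Two bonds form, C5-C3 and C9-C1. C4-C7 rises to a double bond, while C5-C4, C7-C9 and C3-C1 each drop to a single bond. The drawn product holds a six-membered carbon ring fused to a five-membered ring that contains the oxygen. The chlorine and the methyl group end up on adjacent carbons of the six-membered ring.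

The dienophile was expected to behave as an ordinary alkyl-substituted alkene. The chlorine was expected to be a weak perturbation. The forecaster reasoned that the barrier would be that of an essentially neutral process. It reasoned that the tether would lower the barrier by keeping the partners close, and that folding the three-atom bridge would raise it. The forecaster concluded with a single figure for the barrier from these opposing effects.

The forecaster expected the two forming bonds to differ. It reasoned that C5-C3 would be the shorter and more developed contact because the tether would hold its carbons close and because they would be the less substituted pair, but this last premise is mistaken: C5, C3, C9 and C1 each carry one substituent. On that mistaken premise, C9-C1 should be the longer and less developed contact because it would join what the forecaster took to be the two substituted termini. Both bonds would still be well short of their final lengths while the pi systems would already be clearly engaged, and the forecaster concluded that the transition state would be central.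

The calculation can now be taken item by item, beginning with the energy. The setting, unless another is named: electronic energy, ωB97M-V/def2-TZVP//B3LYP-D3(BJ)/def2-SVP, the gas phase, with a barrier measured from the reactant at its lowest located minimum. The climb to the saddle point comes out as a 27.9 kcal/mol barrier at ωB97M-V/def2-TZVP//B3LYP-D3(BJ)/def2-SVP in the gas phase, in electronic energy, above the reactant at its lowest located minimum. The blind forecast of 27.0 kcal/mol for the barrier in electronic energy above the reactant at its lowest located minimum at ωB97M-V/def2-TZVP//B3LYP-D3(BJ)/def2-SVP in the gas phase lies 0.9 kcal/mol under the calculated value and counts as a hit. Across the whole step the calculation has a reaction energy of -39.6 kcal/mol at ωB97M-V/def2-TZVP//B3LYP-D3(BJ)/def2-SVP in the gas phase, in electronic energy, between the reactant and the product, each at its lowest located minimum.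

Attention turns next to the saddle point itself, where the ring fusion is cis. For the contact between the two tethered carbons, the optimised structure has C5-C3 at 2.20 Å at the transition state. On this distance, the forecast of 2.15 Å for C5-C3 is 0.05 Å shorter than the calculated value and counts as a hit. The contact between the carbons bearing the chlorine and the methyl group stands as C9-C1 at 2.31 Å. The forecast of 2.45 Å for C9-C1 is 0.14 Å longer than the calculated value and counts as a hit. Set side by side, C5-C3 at the transition state, 2.20 Å, is shorter than C9-C1, 2.31 Å. The finished ring has C5-C3 at 1.55 Å at the product end of the path and C9-C1 at 1.53 Å.

The account now moves from distances to the bonding itself. The bond orders are of Wiberg's kind, in the IAO basis and the charges are IAO charges, at B3LYP-D3(BJ)/def2-SVP. Along the diene carbons the saddle point has a bond order of 1.39 for C4-C7 at the transition state, a bond order of 1.45 for C5-C4 and a bond order of 1.47 for C7-C9. In the dienophile unit stands a bond order of 1.48 for C3-C1.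

The four carbons that receive the new bonds can each be read at both points of the path. The calculation places a charge of -0.14 e on C5 at the reactant end of the path and a charge of -0.14 e on C5 at the transition state. The chlorine-bearing terminus has a charge of -0.14 e on C9 at the reactant end of the path and a charge of -0.14 e on C9 at the transition state. The tethered dienophile carbon has a charge of -0.16 e on C3 at the reactant end of the path and a charge of -0.14 e on C3 at the transition state. The methyl-bearing carbon has a charge of -0.12 e on C1 at the reactant end of the path and a charge of -0.11 e on C1 at the transition state.

The remaining question is how far the new bonds have come. The bond order of C5-C3 at the transition state, 0.36, and that of C9-C1, 0.34, are about the same. C5-C3 stands at 36% of its change in bond order at the transition state, and C9-C1 stands at 34% of its change in bond order. C5-C3 and C9-C1 are about equally far along at the transition state. The pair shows a synchronicity of 0.96 at the transition state. Along the path the bonds change in one stage. The two forming bonds have made 35% of their change in bond order on average at the transition state. Concerning the place of the saddle point on the path, the blind forecast that the transition state would be central does not hold: the saddle point is early.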